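The bonds to be made and changed in this step lie between the labelled atoms of `[CH2:8]=[N+:9]=[N-:4].COC(=O)CN1C(=O)[CH:7]=[CH:3]C1=O>>COC(=O)CN1C(=O)[C@@H:7]2[CH2:8][N:9]=[N:4][C@@H:3]2C1=O`. As drawn, from left to right, this step is a 1,3-dipolar cycloaddition of a diazo compound to an alkene. Two bonds form: C8-C7 and N4-C3. C8-N9 drops to a single bond, and C7-C3 drops to a single bond. N9-N4 is drawn as a double bond on both sides of the arrow. The first molecule is diazomethane, a chain of three heavy atoms. Its carbon end, C8, is a methylene end that bears two hydrogens and is joined to N9. The central atom N9 carries the formal positive charge, and the terminal atom N4 carries the formal negative charge and is bonded to N9 alone. The second molecule is a maleimide: its ring of five atoms consists of the ring nitrogen, two carbonyl carbons and the alkene carbons C7 and C3. Each of C7 and C3 bears one hydrogen and is bonded to one of the carbonyl carbons; as drawn, the two alkene carbons carry identical groups. The ring nitrogen bears a methylene group, which is joined to a methyl ester group. At the saddle point the reacting atoms form a ring of five atoms. The product holds a new ring of five atoms, closed by C8-C7 and N4-C3 and fused to the imide ring along C7-C3. The formal charges are gone, and C7 and C3 are stereocentres, each still bearing one hydrogen. On geometries from B3LYP-D3(BJ)/def2-SVP throughout: electronic energies in the gas phase, with barriers from the complex of the two partners. The two molecules first bind to a complex that lies 9.4 kcal/mol below them at B3LYP-D3(BJ)/def2-SVP; from the separated molecules the saddle point stands at 0.5 kcal/mol: the barriers here count from the complex, where the climb starts. The depth of the complex is no sharp number here: in a double-zeta basis close partners borrow each other's basis functions, and that lowers both the complex and the transition state by a few kcal/mol against the separated molecules. From B3LYP-D3(BJ)/def2-SVP to ωB97M-V/def2-TZVP this step's barrier goes from 9.9 kcal/mol to 11.1 kcal/mol: by +1.2 kcal/mol. Of its class 674 steps are computed alike: for them that move has a median of +2.0 kcal/mol, and eight of ten lie between +1.0 kcal/mol and +3.0 kcal/mol: this step lies inside that span. What to allow for on a next step of this class computed alike: 1.0 kcal/mol around the barrier at B3LYP-D3(BJ)/def2-SVP with the class's median added, as in eight of ten or more of these steps. On this step itself 9.9 kcal/mol with the median added gives 11.9 kcal/mol, 0.8 kcal/mol from the 11.1 kcal/mol at ωB97M-V/def2-TZVP: within that allowance; with nothing added the two barriers lie 1.2 kcal/mol apart; this step is itself among the 674 steps counted.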